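Which bonds have to be made and broken in `CCC(=O)/[CH:4]=[CH:7]/[CH2:1][Se@:9](C)=[O:3]>>CCC(=O)[C@@H:4]([CH:7]=[CH2:1])[O:3][Se:9]C`? Read the two sides against each other and you have the answer: C4-O3 forms and C1-Se9 breaks. As drawn, from left to right, this step is a [2,3]-sigmatropic rearrangement of an allylic sulfoxide or selenoxide (the Mislow-Evans type).

What are you looking at on the left? It is an open-chain enone that carries a selenoxide. The carbonyl carbon bears an ethyl group and C4. C4 has one hydrogen and is double-bonded to C7, and the carbonyl group and C1 are drawn on opposite sides of that double bond. C7 has one hydrogen, and C1 is a methylene group joined to Se9. Se9 bears a methyl group and a double bond to O3, and it is drawn as a stereocentre.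

And on the right? The product is a selenenate ester of a ketone. C4 is now a stereocentre with four different partners: hydrogen, the carbonyl carbon, C7 and O3. C4-C7 drops to a single bond. C7-C1 rises to a double bond, which makes C1 the methylene end of a vinyl group. Se9-O3 drops to a single bond, and Se9 has two partners, O3 and its methyl group.

Reaction energies are differences between the reactant and the product, each at its lowest located minimum; one set of geometries, optimised at B3LYP-D3(BJ)/def2-SVP, serves both levels; electronic energies in the gas phase are used throughout. At M06-2X/def2-TZVP this step's reaction energy is -10.9 kcal/mol; at ωB97M-V/def2-TZVP it is -10.5 kcal/mol; that is a shift of +0.4 kcal/mol. Within the class, over 139 counted steps, the median shift is +1.4 kcal/mol, with eight of ten between 0.0 kcal/mol and +2.2 kcal/mol; this step, one of those counted, lies inside that span. With a further step of this class in hand, the class's rule gives its reaction energy at ωB97M-V/def2-TZVP as the one at M06-2X/def2-TZVP plus 1.4 kcal/mol, allowing 1.4 kcal/mol, that span's farthest reach from its median; the margin tells how well the one level can stand in for the other in this class, not how accurate either is. For this step the rule yields -10.9 kcal/mol plus 1.4 kcal/mol, that is -9.5 kcal/mol; at ωB97M-V/def2-TZVP the calculation gives -10.5 kcal/mol; 1.0 kcal/mol apart, inside the margin.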